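The ring to keep my eye on, at the saddle point of `CO[C:9]([O:6][C@H:8](c1cccc(F)c1)[CH:1]=[CH2:5])=[CH2:4]>>CO[C:9](=[O:6])[CH2:4][CH2:5]/[CH:1]=[CH:8]\c1cccc(F)c1`, has six atoms, running C4, C9, O6, C8, C1, C5, and it is a chair. As drawn, from left to right, this step is a Claisen-type [3,3]-sigmatropic rearrangement of an allyl vinyl or allyl aryl ether, sulfide or amine. Reading the drawing: C9 carries a methoxy group and C8 carries the fluorophenyl group. C4 is the methylene end of the double bond to C9, and C5 is the methylene end of the double bond to C1. C4-C5 forms. O6-C8 breaks. C9-O6 rises to a double bond. C8-C1 rises to a double bond. C4-C9 drops to a single bond. C1-C5 drops to a single bond. On the right-hand side, C9 belongs to the ester group and C8 still carries the fluorophenyl group.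

Geometries: the saddle point and the minima on both sides were optimised at B3LYP-D3(BJ)/def2-SVP, and every other level in these notes is a single point on those geometries. Open for me: how high is the barrier, what is the reaction energy, and how far do both numbers differ from level to level? Here the level is B3LYP-D3(BJ)/def2-SVP in the gas phase, energies are told in electronic energy and a barrier is measured from the reactant at its lowest located minimum, save where something else is named. The calculation gives a barrier of 19.9 kcal/mol at B3LYP-D3(BJ)/def2-SVP in the gas phase, in electronic energy, above the reactant at its lowest located minimum. Going from one side to the other, the step has a -37.8 kcal/mol reaction energy at B3LYP-D3(BJ)/def2-SVP in the gas phase, in electronic energy, between the reactant and the product, each at its lowest located minimum.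

What does the other basis set give under the same functional? On the same geometries, the answer comes to a barrier of 17.9 kcal/mol at B3LYP-D3(BJ)/6-31G(d)//B3LYP-D3(BJ)/def2-SVP in the gas phase, in electronic energy, above the reactant at its lowest located minimum. Beside this barrier stands a -39.1 kcal/mol reaction energy at B3LYP-D3(BJ)/6-31G(d)//B3LYP-D3(BJ)/def2-SVP in the gas phase, in electronic energy, between the reactant and the product, each at its lowest located minimum. Set against B3LYP-D3(BJ)/def2-SVP, B3LYP-D3(BJ)/6-31G(d)//B3LYP-D3(BJ)/def2-SVP lowers the barrier, counted from the reactant at its lowest located minimum, by 2.0 kcal/mol; both barriers are in electronic energy in the gas phase.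

And a different functional with the original basis set? On those geometries, the step has a barrier of 23.1 kcal/mol at PBE0-D3(BJ)/def2-SVP//B3LYP-D3(BJ)/def2-SVP in the gas phase, in electronic energy, above the reactant at its lowest located minimum. The two ends of the step are separated by a -39.4 kcal/mol reaction energy at PBE0-D3(BJ)/def2-SVP//B3LYP-D3(BJ)/def2-SVP in the gas phase, in electronic energy, between the reactant and the product, each at its lowest located minimum. Set against B3LYP-D3(BJ)/def2-SVP, PBE0-D3(BJ)/def2-SVP//B3LYP-D3(BJ)/def2-SVP raises the barrier, counted from the reactant at its lowest located minimum, by 3.2 kcal/mol; both barriers are in electronic energy in the gas phase.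

That leaves the two levels that share their basis set. One of them yields a barrier of 25.7 kcal/mol at ωB97X-D/def2-TZVP//B3LYP-D3(BJ)/def2-SVP in the gas phase, in electronic energy, above the reactant at its lowest located minimum. Its single points on the minima give a -38.6 kcal/mol reaction energy at ωB97X-D/def2-TZVP//B3LYP-D3(BJ)/def2-SVP in the gas phase, in electronic energy, between the reactant and the product, each at its lowest located minimum. Set against B3LYP-D3(BJ)/def2-SVP, ωB97X-D/def2-TZVP//B3LYP-D3(BJ)/def2-SVP raises the barrier, counted from the reactant at its lowest located minimum, by 5.8 kcal/mol; both barriers are in electronic energy in the gas phase. The other one yields a barrier of 26.5 kcal/mol at ωB97M-V/def2-TZVP//B3LYP-D3(BJ)/def2-SVP in the gas phase, in electronic energy, above the reactant at its lowest located minimum. For the two ends, the calculation has a -36.3 kcal/mol reaction energy at ωB97M-V/def2-TZVP//B3LYP-D3(BJ)/def2-SVP in the gas phase, in electronic energy, between the reactant and the product, each at its lowest located minimum. Set against B3LYP-D3(BJ)/def2-SVP, ωB97M-V/def2-TZVP//B3LYP-D3(BJ)/def2-SVP raises the barrier, counted from the reactant at its lowest located minimum, by 6.6 kcal/mol; both barriers are in electronic energy in the gas phase.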